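A synthetic chemist reads a step like this from the drawing, and the forecaster had little more than that: the structures, the bonds that change, and the conditions asked about. It saw every atom and saw no number from the calculation. The reaction as drawn is `c1([C@H](c2c(Cn3c(=S)[nH]c(c4[nH]ccc43)=O)cccc2)[NH2+:6][C@:9]([O-:10])(OC(C)(C)C)Oc2ccccc2)ccccc1.[nH:2]1cccc[c:3]1=[O:7]>>c12c(cc[nH]2)n(Cc2c([C@H]([NH:6][C@@:9]([OH:10])(Oc3ccccc3)OC(C)(C)C)c3ccccc3)cccc2)c(=S)[nH]c1=O.c1cc[c:3]([OH:7])[n:2]c1`. What happens here is a proton relay through 2-pyridone that turns a zwitterionic tetrahedral adduct into the neutral one.

Read the left side first. In the substrate, C9 carries a tert-butoxy group, a phenoxy group, O10 with a formal negative charge, and N6 with a formal positive charge. H6 is one of the protons on N6. In the pyridone, H2 sits on the ring nitrogen N2, and O7 is the oxygen on C3. Two bonds to hydrogen form, O10-H2 and H6-O7, and two break, N6-H6 and N2-H2. On the right side, O10 is a hydroxyl oxygen, N6 is a neutral nitrogen, and O7 is the hydroxyl oxygen of the ring.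

The forecaster reasoned that the separated charges on N6 and O10 would make the substrate very high in energy. It expected the loss of that charge separation to be strongly downhill even after the cost of the tautomer change. The forecaster concluded that such a step, with short and preorganised contacts, should have a low barrier and an early transition state. The forecaster argued that the alkoxide should be the strongest driving partner. It reasoned that H2 should run ahead and sit largely on O10 at the saddle point. It expected O10-H2 to be stretched only modestly from a normal hydroxyl bond. For N6-H6 it expected a clear lengthening short of a break. The early character of the step should limit the progress of that bond.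

Now for the numbers. Behind both energies and geometries stands OrbMol v2, which is a neural network potential. Numbers mean gas-phase electronic energy, measured from the minimum at the start of the path, unless noted; in that minimum the molecules lie together as one complex.

The energy balance of the step is a reaction energy that comes to -2.6 kcal/mol from start to end of the path, where the products stay together as one complex. For the climb itself, the calculation shows a 5.1 kcal/mol barrier. The blind guess of 3.0 kcal/mol for the barrier proved 2.1 kcal/mol too low. The path was followed from a single initial conformer.

Next comes the geometry, bond by bond. GFN2-xTB gave the bond orders, of Wiberg's kind.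

Begin with the proton on O10. The product has O10-H2 measuring 0.99 Å in the path's last minimum, and the saddle point has O10-H2 of length 1.13 Å in the transition state. The guess of 1.12 Å for O10-H2 turned out 0.01 Å too short. That same bond shows an O10-H2 bond order of 0.52.

The other bond of H2 is N2-H2. The reactant has N2-H2 measuring 1.05 Å at the path's reactant end, and the saddle point has N2-H2 measuring 1.37 Å at the transition state. Its strength there appears as an N2-H2 bond order of 0.34.

Now look at the oxygen of the ring, where H6 ends up bonded. The product has H6-O7 of length 1.00 Å at the product end. O10-H2 in the transition state, 1.13 Å, is shorter than H6-O7, 1.46 Å. For this contact the calculation reports an H6-O7 bond order of 0.21 in the transition structure.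

Two bonds between heavy atoms belong in the same picture. The saddle point shows a C9-O10 bond order of 1.13 and an O7-C3 bond order of 1.38.

The remaining bond is N6-H6. The saddle point gives it an N6-H6 bond order of 0.67. The reactant has an N6-H6 length of 1.05 Å at the path's reactant end, and the saddle point has N6-H6 of length 1.12 Å in the transition structure. The forecast of 1.17 Å for N6-H6 proved 0.05 Å too long. The potential stands in for ωB97M-V with def2-TZVPD. To agree with DFT on like steps, the energy of the saddle point was lowered by three tenths of a kcal/mol.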